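`N#CC/[CH:8]=[S+:2]/[O-:5].FC(F)(F)[C:6]#[C:7]C(F)(F)F>>N#CC[C@H:8]1[S:2][O:5][C:7](C(F)(F)F)=[C:6]1C(F)(F)F`

`C/[CH:8]=[S+:2]/[O-:5].FC(F)(F)[C:6]#[C:7]C(F)(F)F>>C[C@@H:8]1[S:2][O:5][C:7](C(F)(F)F)=[C:6]1C(F)(F)F`

The two reactions drawn here belong to one class: read from left to right, each is a 1,3-dipolar cycloaddition of a sulfine (a thiocarbonyl oxide) to an alkyne.

One group separates the two drawings: the group on C8. In the cyanomethyl member, C8 carries a cyanomethyl group, a methylene carbon with a cyano group on it. In the methyl member, C8 carries a plain methyl group. The rest of each drawing is the same.

Start with the sulfine. It is a chain of three atoms, C8, S2 and O5. C8 holds one hydrogen beside its group and is double-bonded to S2, which carries a positive charge. S2 is bonded to O5, which carries a negative charge.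

The partner is the same alkyne in both members. C6 and C7 are joined by a triple bond, and each of these two carbons bears a trifluoromethyl group.

Two bonds form in each member, between the ends of the sulfine chain and the alkyne carbons: C8-C6 forms and O5-C7 forms. C8-S2 drops to a single bond, and C6-C7 drops to a double bond. As drawn, no two atoms that are bonded at the start come apart.

The changed group sits directly on C8, one of the atoms that takes on a new bond.

Each product is a neutral ring of five atoms, running C8, S2, O5, C7, C6 and back to C8. C8 now holds its hydrogen, its group, S2 and C6, and both trifluoromethyl groups stay on the ring's carbon-carbon double bond.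

The numbers compared are electronic energies in the gas phase; each structure is the one optimised at B3LYP-D3(BJ)/def2-SVP, whatever the level of its energy; which barrier is the lower is said only for gaps over 1.0 kcal/mol; the zero of both barriers is the separated molecules.

At B3LYP-D3(BJ)/def2-SVP, the cyanomethyl member has a barrier of 3.8 kcal/mol and the methyl member one of 2.9 kcal/mol: the two lie 0.9 kcal/mol apart, too close to call.

At ωB97M-V/def2-TZVP one finds a barrier of 14.1 kcal/mol for the cyanomethyl member and of 12.8 kcal/mol for the methyl member; the methyl member's is the lower by 1.3 kcal/mol.

From B3LYP-D3(BJ)/def2-SVP to ωB97M-V/def2-TZVP the cyanomethyl member's barrier moves by +10.3 kcal/mol and the methyl member's by +9.9 kcal/mol; the gap between the two, counted as the methyl member's barrier less the cyanomethyl member's, changes from -0.9 kcal/mol to -1.3 kcal/mol, by 0.4 kcal/mol.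

Across 562 counted pairs of 457 reactions in this class, a barrier's move has a median size of 10.3 kcal/mol, a gap's move one of 0.5 kcal/mol, and eight of ten gaps move by no more than 1.1 kcal/mol; 276 of the pairs have a gap that is called at B3LYP-D3(BJ)/def2-SVP: at ωB97M-V/def2-TZVP the order is kept in 214 of these, turned round in none and too close to call in 62; the count takes in this pair too.

As for a further pair of this class, carry the gap over from B3LYP-D3(BJ)/def2-SVP to ωB97M-V/def2-TZVP unchanged and allow 1.1 kcal/mol, which covers eight cases of ten; against a gap's 0.5 kcal/mol, a barrier's own median move is 10.3 kcal/mol: twice as much or more; these numbers are on the change of level alone, not on how true either level is.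

Worked on this pair: a move of 0.4 kcal/mol, within the allowance of 1.1 kcal/mol; at B3LYP-D3(BJ)/def2-SVP the two are too close to call; at ωB97M-V/def2-TZVP the methyl member has the lower barrier.

How often such an estimate holds was counted on some computed cases of the class; for further cases it may hold less often.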